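Notes to self on this pair, starting from the drawing. The reaction is `N#Cc1cccc([C:6]#[N+:9][O-:7])c1.C[C:1]#[CH:3]>>C[c:1]1[o:7][n:9][c:6](-c2cccc(C#N)c2)[cH:3]1`. The dipole partner is `N#Cc1cccc([C:6]#[N+:9][O-:7])c1`: C6 is triple-bonded to N9, N9 carries the formal plus, O7 carries the formal minus, and C6 also bears an aryl ring with a cyano group in the meta position. The methyl member uses the alkyne `[CH:3]#[C:1]C` and the methoxy member uses `[CH:3]#[C:1]OC`. In both alkynes C3 carries a hydrogen and C1 carries the varied group. Two bonds form: C6-C3 and O7-C1. The varied group therefore sits directly on a reacting atom, the carbon that gains a bond to O7. Methyl puts a carbon on C1, and methoxy puts an oxygen there. The dipole partner is identical in the two members.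

From these structures the forecaster reasoned that the cyano group would drain electron density from the dipole. It reasoned that electrons should flow mainly from the alkyne into the dipole, and that anything raising the donor ability at the carbon meeting C6 should reduce the barrier. A methoxy group on C1 should push density through its oxygen lone pair onto C3 and leave C1 relatively positive. That polarization should suit the dipole: C3 would bond to C6 and O7 would attach to C1. A methyl group should donate only weakly, and the forecaster expected the same polarization in a much weaker form. The forecaster expected the methoxy member to have the lower barrier, and it expected a clear gap between the two.

What follows is electronic energy at ωB97M-V/def2-TZVP on geometries from B3LYP-D3(BJ)/def2-SVP in the gas phase, with each barrier counted from the separated molecules, wherever nothing else is named. The blind forecast that the methoxy member would have the lower barrier holds: the barrier in electronic energy above the separated molecules at ωB97M-V/def2-TZVP//B3LYP-D3(BJ)/def2-SVP in the gas phase for the methyl member, 14.3 kcal/mol, is higher than that for the methoxy member, 13.1 kcal/mol. On the size of the gap, the blind forecast of 3.5 kcal/mol for the gap by which the methoxy member would lie below the other, both barriers taken in electronic energy above the separated molecules at ωB97M-V/def2-TZVP//B3LYP-D3(BJ)/def2-SVP in the gas phase, came out 2.3 kcal/mol too large. In the swap from methyl to methoxy on C1, the barrier in electronic energy above the separated molecules at ωB97M-V/def2-TZVP//B3LYP-D3(BJ)/def2-SVP in the gas phase of the methoxy member lies 1.2 kcal/mol below that of the methyl member. For the second pair of barriers in the calculation, the barrier in electronic energy above the separated molecules at B3LYP-D3(BJ)/def2-SVP in the gas phase for the methyl member, 10.0 kcal/mol, is higher than that for the methoxy member, 7.5 kcal/mol.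

Now the two transition states, one bond at a time. The swap sits on C1. The bond to look at next is O7-C1, the one joining that carbon to the oxygen of the dipole. In the optimised structures, O7-C1 at the transition state of the methyl member, 2.43 Å, is shorter than that bond at the transition state of the methoxy member, 2.76 Å. Then the other new bond, C6-C3, at the carbon carrying the hydrogen. Here C6-C3 at the transition state of the methyl member, 2.22 Å, is longer than that bond at the transition state of the methoxy member, 2.16 Å.

How far has each bond come? Bond orders are Wiberg bond orders in the IAO basis, at B3LYP-D3(BJ)/def2-SVP. On that measure, the two members are about the same in the share of its change in bond order that C6-C3 has made and the share of its change in bond order that O7-C1 has made, all at the transition state. The transition state is early in both members.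

Next, where the step ends, with the ring of five atoms closed on both sides. The reaction energy in electronic energy between the separate, relaxed molecules of the two sides at ωB97M-V/def2-TZVP//B3LYP-D3(BJ)/def2-SVP in the gas phase for the methoxy member, -96.6 kcal/mol, is lower than that for the methyl member, -87.3 kcal/mol.

Back at the transition state, does the O7-C1 distance go along with the barrier in this pair?

In this pair the lower barrier in electronic energy above the separated molecules at ωB97M-V/def2-TZVP//B3LYP-D3(BJ)/def2-SVP in the gas phase goes with the longer O7-C1 distance at the transition state.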